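`COC(=O)C[C:1](=[O:9])[Si:8](C)(C)C>>COC(=O)C[C:1][O:9][Si:8](C)(C)C`

`C[Si:8](C)(C)[C:1](c1cccc(C#N)c1)=[O:9]>>C[Si:8](C)(C)[O:9][C:1]c1cccc(C#N)c1`

As drawn, from left to right, either reaction is a 1,2-shift of silicon from carbon to oxygen in an acylsilane.

Both reactions share one reacting unit: a carbonyl carbon, C1, double-bonded to the oxygen O9 and singly bonded to the silicon Si8 of a trimethylsilyl group. The three methyl groups on Si8 are the same in both molecules. In both reactions the new bond Si8-O9 forms, Si8-C1 breaks, and C1-O9 drops to a single bond. The one group that is changed is the remaining substituent on C1, and it sits directly on that atom, the atom that loses its bond to Si8. In the (methoxycarbonyl)methyl member this substituent is a methylene carbon bearing a methyl ester, which places the ester carbonyl carbon two bonds from C1. In the 3-cyanophenyl member it is a benzene ring attached to C1 through one ring carbon, with a cyano group meta to that attachment. No bond inside either substituent forms or breaks as drawn. Each product is a carbene: C1 is bonded only to O9 and to the unchanged substituent, and O9 now bridges C1 and Si8.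

For either member a barrier is the height above the reactant at its lowest located minimum; every barrier below is computed at B3LYP-D3(BJ)/def2-SVP in the gas phase; the geometries come from B3LYP-D3(BJ)/def2-SVP for both kinds of energy, the harmonic frequencies from the same level; at 1.0 kcal/mol or less a gap counts as too close to call; zero-point-corrected means that the zero-point energy of the harmonic vibrations is added to the electronic energy.

The barriers in electronic energy are 39.7 kcal/mol for the (methoxycarbonyl)methyl member and 36.2 kcal/mol for the 3-cyanophenyl member: the two lie 3.5 kcal/mol apart, and the 3-cyanophenyl member has the lower barrier.

The (methoxycarbonyl)methyl member comes to a barrier of 38.3 kcal/mol in the zero-point-corrected energy, the 3-cyanophenyl member to one of 35.1 kcal/mol: the 3-cyanophenyl member has the lower one, by 3.2 kcal/mol.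

From electronic energy to the zero-point-corrected energy the (methoxycarbonyl)methyl member's barrier moves by -1.4 kcal/mol and the 3-cyanophenyl member's by -1.1 kcal/mol: the gap (the 3-cyanophenyl member's barrier less the (methoxycarbonyl)methyl member's) goes from -3.5 kcal/mol to -3.2 kcal/mol and so moves by 0.3 kcal/mol.

For the 98 pairs counted in this class, which 80 reactions make up, the sizes of the moves have these medians: 1.0 kcal/mol for a barrier, 0.1 kcal/mol for a gap; for eight of ten gaps the move is 0.2 kcal/mol or less; counted over the 60 pairs whose gap is called in electronic energy: the same order in the zero-point-corrected energy in 59, the other order in none, too close to call in 1; this pair is one of those counted.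

Turning to a further pair of the class, the gap in electronic energy carries over to the zero-point-corrected energy as it is, within 0.2 kcal/mol in eight cases of ten; the barriers themselves move at least twice as far: 1.0 kcal/mol in the median against 0.1 kcal/mol; these numbers are on the change of the kind of energy alone, not on how true the harmonic treatment is.

This pair's gap moves by 0.3 kcal/mol, beyond the 0.2 kcal/mol that eight of ten keep; the order of the two holds, with the 3-cyanophenyl member the lower in electronic energy as in the zero-point-corrected energy.

How often such an estimate holds was counted on some computed cases of the class; for further cases it may hold less often.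

Outside that comparison, on the same geometries, the more reliable ωB97M-V/def2-TZVP gives electronic barriers of 32.0 kcal/mol for the (methoxycarbonyl)methyl member and 29.5 kcal/mol for the 3-cyanophenyl member.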